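`C[C@@H:6]1[CH2:9][C@@H:10]2[CH:7]=[CH:8][C@H:3]1[CH:11]=[CH:5]2`

Which groups sit on the reacting atoms? In all five molecules a two-carbon bridge, C6 and C9, spans the bridgeheads C3 and C10 of a bicyclic diene, drawn with labels in `C[C@@H:6]1[CH2:9][C@@H:10]2[CH:7]=[CH:8][C@H:3]1[CH:11]=[CH:5]2`. C9 is bonded to C10 and bears hydrogens alone in every member. C6 is bonded to C3 and carries the one group that changes from member to member. Between the bridgeheads run two further two-carbon links, C7-C8 and C11-C5, each drawn as a double bond.

Which bonds change? The trifluoromethyl member runs `FC(F)(F)[C@H:6]1[CH2:9][C@H:10]2[CH:7]=[CH:8][C@@H:3]1[CH:11]=[CH:5]2>>FC(F)(F)[CH:6]=[CH2:9].[cH:10]1[cH:7][cH:8][cH:3][cH:11][cH:5]1`, and the other four change the same bonds. C10-C9 and C3-C6 break, and C6-C9 rises to a double bond. The bridge leaves as an alkene, `C=CC(F)(F)F` for the trifluoromethyl member, and the ring atoms C10, C7, C8, C3, C11 and C5 become benzene, `c1ccccc1`.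

What differs, and where? Two members carry a halogen directly on C6: the fluoro member, `F[C@@H:6]1[CH2:9][C@H:10]2[CH:7]=[CH:8][C@@H:3]1[CH:11]=[CH:5]2`, and the chloro member, `Cl[C@H:6]1[CH2:9][C@H:10]2[CH:7]=[CH:8][C@@H:3]1[CH:11]=[CH:5]2`. In the other three the atom on C6 is a carbon: in the methyl member, in the trifluoromethyl member, `FC(F)(F)[C@H]1C[C@H]2C=C[C@@H]1C=C2`, and in the methoxycarbonyl member, `COC(=O)[C@H]1C[C@H]2C=C[C@@H]1C=C2`. That carbon bears three hydrogens in the methyl group, three fluorines in the trifluoromethyl group, and a carbon-oxygen double bond in the methoxycarbonyl group.

What would the group on C6 do to the barrier? The forecaster reasoned that a group on a reacting atom would help or hinder the character developing there. The forecaster expected that the methoxycarbonyl member would have the lowest barrier, since its carbonyl would conjugate with the forming double bond at C6. A conjugated product alkene should help it too. The chloro member should come next, with lone pairs that would conjugate with the breaking bond at C6. The trifluoromethyl member should come after it, since its inductive pull would polarize the transition state in a favourable direction. The methyl member should stand above that as a nearly neutral reference. The fluoro member should have the highest barrier, since fluorine would prefer a tetrahedral carbon to an alkene carbon. The forecaster reasoned that this preference would hold the reactant back.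

How high are the barriers? In what follows, energies are given in electronic energy at ωB97M-V/def2-TZVP//B3LYP-D3(BJ)/def2-SVP in the gas phase, unless something else is named, and a barrier is counted from the reactant at its lowest located minimum. The blind forecast that the barriers would rise in the order the methoxycarbonyl member, the chloro member, the trifluoromethyl member, the methyl member and the fluoro member does not hold: in rising order of the barrier in electronic energy above the reactant at its lowest located minimum at ωB97M-V/def2-TZVP//B3LYP-D3(BJ)/def2-SVP in the gas phase: the methoxycarbonyl member, 30.0 kcal/mol; the trifluoromethyl member, 35.1 kcal/mol, and the methyl member, 35.5 kcal/mol, about the same; the chloro member, 37.6 kcal/mol; the fluoro member, 39.0 kcal/mol. Across the five members the calculation finds a range of 9.0 kcal/mol between the lowest and the highest value of the barrier in electronic energy above the reactant at its lowest located minimum at ωB97M-V/def2-TZVP//B3LYP-D3(BJ)/def2-SVP in the gas phase in the series.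

Which other quantity goes along with these barriers? Start with the overall reaction. The trifluoromethyl group on C6 comes with a reaction energy for the trifluoromethyl member of 2.1 kcal/mol in electronic energy between the separate, relaxed molecules of the two sides at ωB97M-V/def2-TZVP//B3LYP-D3(BJ)/def2-SVP in the gas phase. With the ester group in its place, the computed value is a reaction energy for the methoxycarbonyl member of -1.2 kcal/mol in electronic energy between the separate, relaxed molecules of the two sides at ωB97M-V/def2-TZVP//B3LYP-D3(BJ)/def2-SVP in the gas phase. Fluorine on C6 brings a reaction energy for the fluoro member of 1.3 kcal/mol in electronic energy between the separate, relaxed molecules of the two sides at ωB97M-V/def2-TZVP//B3LYP-D3(BJ)/def2-SVP in the gas phase. Chlorine there goes with a reaction energy for the chloro member of 0.9 kcal/mol in electronic energy between the separate, relaxed molecules of the two sides at ωB97M-V/def2-TZVP//B3LYP-D3(BJ)/def2-SVP in the gas phase. The methyl group stands with a reaction energy for the methyl member of -1.9 kcal/mol in electronic energy between the separate, relaxed molecules of the two sides at ωB97M-V/def2-TZVP//B3LYP-D3(BJ)/def2-SVP in the gas phase. Does the reaction energy go along with the barrier here?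

Among the five members, in five of the six pairs that differ in both, the lower barrier in electronic energy above the reactant at its lowest located minimum at ωB97M-V/def2-TZVP//B3LYP-D3(BJ)/def2-SVP in the gas phase goes with the lower reaction energy between the separate, relaxed molecules of the two sides, in the other one with the higher; in three further pairs the barrier differs though the reaction energy does not.

Now to the two bonds that break. For what follows, the charges are IAO charges and the bond orders are of Wiberg's kind, in the IAO basis, at B3LYP-D3(BJ)/def2-SVP. On the methylene side, in rising order of the length of C10-C9 at the transition state: the methoxycarbonyl member, 1.94 Å; the trifluoromethyl member, 2.06 Å, and the chloro member, 2.07 Å, and the methyl member, 2.07 Å, and the fluoro member, 2.09 Å, about the same. On the side of the varied group, in rising order of the length of C3-C6 at the transition state: the fluoro member, 2.11 Å, and the chloro member, 2.13 Å, and the trifluoromethyl member, 2.13 Å, and the methyl member, 2.14 Å, about the same; the methoxycarbonyl member, 2.24 Å. Along the path, the transition state is central in all five members. C3-C6 is further along than C10-C9 at the transition state of the methoxycarbonyl member. By the same measure, at the transition state of the methyl member, C3-C6 and C10-C9 are about equally far along; C3-C6 and C10-C9 are about equally far along at the transition state of the trifluoromethyl member; C3-C6 and C10-C9 are about equally far along at the transition state of the fluoro member.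

What of the charges on the bridge carbons? C6 bears the varied group, and in rising order of the charge on C6 at the transition state: the methoxycarbonyl member, -0.20 e, and the trifluoromethyl member, -0.20 e, about the same; the chloro member, -0.15 e; the methyl member, -0.12 e; the fluoro member, 0.15 e. Does the charge on C6 go along with the barrier?

Among the five members, in seven of the eight pairs that differ in both, the lower barrier in electronic energy above the reactant at its lowest located minimum at ωB97M-V/def2-TZVP//B3LYP-D3(BJ)/def2-SVP in the gas phase goes with the more negative charge on C6 at the transition state, in the other one with the more positive; in one further pair the barrier differs though that charge does not.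

C9 is the methylene carbon of the same bridge. The calculation places -0.27 e on C9 at the transition state of the trifluoromethyl member, -0.25 e on C9 at the transition state of the methoxycarbonyl member and -0.31 e on C9 at the transition state of the fluoro member. The two other members show -0.28 e on C9 at the transition state of the chloro member and -0.28 e on C9 at the transition state of the methyl member. And the charge on C9, does it go along with the barrier?

Among the five members, in every pair that differs in both, the lower barrier in electronic energy above the reactant at its lowest located minimum at ωB97M-V/def2-TZVP//B3LYP-D3(BJ)/def2-SVP in the gas phase goes with the less negative charge on C9 at the transition state; in three further pairs the barrier differs though that charge does not.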